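The groups at the reacting atoms can be read off the reaction as drawn: `CC(C)/[CH:5]=[S+:2]/[O-:8].Clc1ccc([C:7]#[CH:6])cc1>>CC(C)[C@@H:5]1[S:2][O:8][CH:6]=[C:7]1c1ccc(Cl)cc1`. As drawn, from left to right, this step is a 1,3-dipolar cycloaddition of a sulfine (a thiocarbonyl oxide) to an alkyne. In the sulfine `CC(C)/[CH:5]=[S+:2]/[O-:8]`, C5 carries an isopropyl group and one hydrogen and stands in a double bond to S2, and S2 in turn bears O8. The drawing places a formal positive charge on S2 and a formal negative charge on O8, and S2 carries no substituent beyond C5 and O8. The three atoms C5, S2 and O8 form an open chain, with C5 and O8 as its two ends. The alkyne `[CH:6]#[C:7]c1ccc(Cl)cc1` has a para-chlorophenyl ring on C7, while C6 is the terminal carbon and bears one hydrogen. C7 and C6 are joined by a triple bond, and the chlorine stands on the ring position opposite the attachment to C7. Two bonds form in this step: C5-C7 joins the carbon end of the sulfine to the aryl-bearing alkyne carbon, and O8-C6 joins its oxygen end to the terminal alkyne carbon. As drawn, C5-S2 drops to a single bond and C7-C6 becomes a double bond. At the saddle point the reacting atoms form a ring of five atoms. The product `CC(C)[C@@H:5]1[S:2][O:8][CH:6]=[C:7]1c1ccc(Cl)cc1` is neutral as drawn and holds a new ring of five atoms, in which C5 is a stereocentre bearing the isopropyl group and C7, C7 bears the aryl ring, and C6 bears O8 and its hydrogen. Gas phase, electronic energies, barriers from the separated molecules; the geometries come from B3LYP-D3(BJ)/def2-SVP. +8.8 kcal/mol: by so much this step's barrier moves from B3LYP-D3(BJ)/def2-SVP, 9.8 kcal/mol, to B3LYP-D3(BJ)/def2-TZVP, 18.6 kcal/mol. In its class, 511 steps computed alike, the same change comes to +8.2 kcal/mol in the median and to between +6.9 kcal/mol and +9.8 kcal/mol in eight of ten: this step lies inside that span. What to allow for on a next step of this class computed alike: 1.6 kcal/mol around the barrier at B3LYP-D3(BJ)/def2-SVP with the class's median added, as in eight of ten or more of these steps. For this step the sum is 18.0 kcal/mol and the barrier at B3LYP-D3(BJ)/def2-TZVP 18.6 kcal/mol: 0.6 kcal/mol apart, within the allowance.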